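`C[C:4]([O:2][C@@H:3](CO)[CH:5]=[CH2:1])=[CH2:8]>>C[C:4](=[O:2])[CH2:8][CH2:1]/[CH:5]=[CH:3]\CO`

`C[C:4]([O:2][C@@H:3](c1ccco1)[CH:5]=[CH2:1])=[CH2:8]>>C[C:4](=[O:2])[CH2:8][CH2:1]/[CH:5]=[CH:3]\c1ccco1`

The pair shown is made of two reactions of a single class: from left to right as drawn, a Claisen-type [3,3]-sigmatropic rearrangement of an allyl vinyl or allyl aryl ether, sulfide or amine each time.

The hydroxymethyl member and the 2-furyl member share the same six labelled atoms, which on the left-hand side are linked in the order C1, C5, C3, O2, C4, C8. The left-hand side of each reaction is an ether in which O2 joins C3 to C4. C4 carries a methyl group and is double-bonded to the methylene carbon C8, while C3 carries a hydrogen and C5, and C5 is double-bonded to the methylene carbon C1. The right-hand side of each reaction is an open-chain ketone with a carbon-carbon double bond: C4 is the carbonyl carbon, and its chain continues through C8 and C1 to C5, which is double-bonded to C3. C8-C1 forms and is new on the right-hand side; O2-C3 breaks. C4-O2 rises to a double bond, and so does C3-C5. C8-C4 drops to a single bond, and so does C5-C1. The one changed group is a hydroxymethyl group in the hydroxymethyl member and a 2-furyl ring in the 2-furyl member. On both sides of each reaction, it is bonded directly to C3, one of the atoms whose bonds change.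

The structures of reactants and products were optimised once, at B3LYP-D3(BJ)/def2-SVP, and both levels use them; reaction energies are ranked with their signs, the more negative being the lower, and not ranked at 1.0 kcal/mol or less apart; both reaction energies are defined alike: the difference between the reactant and the product, each at its lowest located minimum, with the left-hand side subtracted; what is compared throughout is the electronic reaction energy in the gas phase.

The hydroxymethyl member's reaction energy at B3LYP/def2-SVP amounts to -20.6 kcal/mol, the 2-furyl member's to -27.7 kcal/mol; the two differ by 7.1 kcal/mol, with the 2-furyl member the lower.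

For the reaction energy at B3LYP-D3(BJ)/def2-SVP the calculation returns -20.6 kcal/mol for the hydroxymethyl member and -27.0 kcal/mol for the 2-furyl member: a difference of 6.4 kcal/mol, and the 2-furyl member lies lower.

The difference, the 2-furyl member's reaction energy less the hydroxymethyl member's, is itself a reaction energy: that of a formal exchange, the 2-furyl member's reaction run forwards and the hydroxymethyl member's run backwards.

The step from B3LYP/def2-SVP to B3LYP-D3(BJ)/def2-SVP changes the reaction energy of the hydroxymethyl member by 0.0 kcal/mol and that of the 2-furyl member by +0.7 kcal/mol: the difference goes from -7.1 kcal/mol to -6.4 kcal/mol, a change of 0.7 kcal/mol.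

Within the class (1,479 counted pairs from 1,517 reactions), a reaction energy shifts by 1.5 kcal/mol in the median, a difference by 0.7 kcal/mol (sizes only); eight in ten differences change by 1.5 kcal/mol at most; 1,088 pairs can be ranked at B3LYP/def2-SVP, and at B3LYP-D3(BJ)/def2-SVP the ranking is unchanged in 931, reversed in 5 and lost, as too close, in 152; this pair is part of that count.

On a further pair from this class, take the difference as it stands at B3LYP/def2-SVP and use that value at B3LYP-D3(BJ)/def2-SVP: eight pairs out of ten stay within 1.5 kcal/mol; of the 1,088 ranked pairs the ranking survives in 931; single reaction energies are shifted at least twice as much, 1.5 kcal/mol against 0.7 kcal/mol in the median; the 1.5 kcal/mol reflects how the differences scatter, not how accurate either level is.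

Carried over unchanged, this pair's difference would be off by 0.7 kcal/mol, within the 1.5 kcal/mol allowed; and the 2-furyl member keeps the lower reaction energy from B3LYP/def2-SVP to B3LYP-D3(BJ)/def2-SVP.

How often such an estimate holds was counted on some computed cases of the class; for further cases it may hold less often.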